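`[CH3:4][OH:9].FC(F)(F)[C:1](c1ccccn1)=[O:6]>>[CH2:4]=[O:9].FC(F)(F)[C@H:1](c1ccccn1)[OH:6]`

`[CH3:4][OH:9].CC(C)C[C:1](C(F)(F)F)=[O:6]>>[CH2:4]=[O:9].CC(C)C[C@@H:1](C(F)(F)F)[OH:6]`

Each of the two reactions drawn here, read from left to right, is an uncatalysed transfer of two hydrogens from an alcohol to a carbonyl group.

Methanol is the alcohol in both the 2-pyridyl member and the isobutyl member, and the same four bonds change in each. Its carbon is C4 and its oxygen O9, with H4 on C4 and H9 on O9. The partner in each reaction is a ketone whose carbonyl carbon C1 is double-bonded to O6 and carries a trifluoromethyl group. H4 passes from C4 to C1: H4-C4 breaks and H4-C1 forms. H9 passes from O9 to O6: O9-H9 breaks and H9-O6 forms. C4-O9 rises to a double bond, and C1-O6 drops to a single bond.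

The one group that is changed is the remaining substituent on C1. In the 2-pyridyl member it is a pyridine ring, joined to C1 through the ring carbon next to the ring nitrogen. In the isobutyl member it is an open chain, joined to C1 through its methylene carbon. Either group thus stands directly on a reacting atom, the carbon at which H4-C1 forms. Methanol becomes formaldehyde in both reactions. Each ketone becomes an alcohol in which C1 carries the former H4, the trifluoromethyl group, the changed group and O6, with the former H9 on O6.

Both levels use one set of geometries, optimised at B3LYP-D3(BJ)/def2-SVP; no lower barrier is named where the two lie within 1.0 kcal/mol; both members' barriers are counted from the separated molecules; all barriers here are electronic energies in the gas phase.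

For the 2-pyridyl member the barrier at M06-2X/def2-TZVP is 27.4 kcal/mol, for the isobutyl member it is 28.2 kcal/mol: the two lie 0.8 kcal/mol apart, too close to call.

The barriers at ωB97M-V/def2-TZVP are 28.5 kcal/mol for the 2-pyridyl member and 29.7 kcal/mol for the isobutyl member: the 2-pyridyl member has the lower barrier, by 1.2 kcal/mol.

The barriers move by +1.1 kcal/mol for the 2-pyridyl member and by +1.5 kcal/mol for the isobutyl member between M06-2X/def2-TZVP and ωB97M-V/def2-TZVP; with its sign, as the isobutyl member's barrier less the 2-pyridyl member's, the gap reads +0.8 kcal/mol and then +1.2 kcal/mol: a move of 0.4 kcal/mol.

For the 250 pairs counted in this class, which 226 reactions make up, a gap moves by 0.2 kcal/mol in the median where a barrier moves by 1.3 kcal/mol (sizes alone), and by 0.3 kcal/mol or less in eight pairs of ten; among the 124 pairs with a called gap at M06-2X/def2-TZVP the order is the same at ωB97M-V/def2-TZVP for 112, the other way round for none and too close to call for 12; this pair is among those counted.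

With a further pair of the class in view, the gap at M06-2X/def2-TZVP carries over to ωB97M-V/def2-TZVP as it is, within 0.3 kcal/mol in eight cases of ten; the barriers themselves move at least twice as far: 1.3 kcal/mol in the median against 0.2 kcal/mol; the 0.3 kcal/mol comes from the spread of the gaps' moves and says nothing of the error of either level.

With 0.4 kcal/mol, the move of this pair's gap lies beyond the allowance of 0.3 kcal/mol; the order of the two is too close to call at M06-2X/def2-TZVP and called at ωB97M-V/def2-TZVP, with the 2-pyridyl member the lower.

How often such an estimate holds was counted on some computed cases of the class; for further cases it may hold less often.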